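A: The forecaster's first thought came from this drawing alone: `c1(C(O)=O)ccc2c(OC(C[C@@]2(N)[C@@]([O-:10])(OCC(F)(F)F)[NH+:2]2CCCC2)(C)C)c1.c1ccc[c:3](=[O:8])[nH:4]1>>OC(=O)c1ccc2[C@](N)([C@@]([OH:10])(OCC(F)(F)F)[N:2]3CCCC3)CC(C)(Oc2c1)C.c1ccc[n:4][c:3]1[OH:8]`.

B: What is the step as drawn?

A: The step is a proton relay via 2-pyridone that turns a zwitterionic tetrahedral adduct into the neutral one.

B: Read me the structures before the reasoning.

A: In the substrate N2 carries H2 and a positive charge, and O10 carries a negative charge; both sit on one carbon. In the pyridone N4 carries H4, and C3 bears O8. O10-H4 and H2-O8 form; N2-H2 and N4-H4 break.

B: What did the forecaster make of that?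

A: The forecaster thought of the pyridone as a shuttle for both protons. It pictured N4 giving H4 to O10 and O8 taking H2 from N2.

B: And the energy?

A: The forecaster reasoned that a charge-separated adduct would be poorly stabilised in the gas phase. Neutralising it should release energy even after paying for what the forecaster mistook for the less favoured tautomer; in the gas phase the hydroxypyridine is in fact slightly more stable than the pyridone. The forecaster judged O10 a strong base and N2-H2 a strong acid. A prearranged step of that kind should have a low barrier. Little heavy-atom motion should be needed. Zero-point loss in the moving protons should reduce the barrier further.

B: Would both protons move alike?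

A: The forecaster expected one concerted but asynchronous transfer. It argued that the alkoxide was the stronger driving partner, so N4-H4 should be well stretched at the saddle point. H2 should be shared between N2 and O8. H2-O8 should be slightly long there.

B: What does the calculation say?

A: Energies and structures are those of a neural network potential, OrbMol v2. The zero is the path's first minimum, in gas-phase free energy (low modes after Grimme, 298 K, 1 atm); at the reactant end the molecules lie together as one complex.

B: Reactants against products?

A: The step has a -1.2 kcal/mol reaction energy between the path's two minima, where the products stay together as one complex.

B: And how high is the barrier?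

A: It comes out as a barrier of 2.4 kcal/mol. The blind guess of 3.0 kcal/mol for the barrier lies 0.6 kcal/mol over the calculated value. The barrier counts from one arrangement and conformer of the partners, and a lower one may exist.

B: On to the geometry. Keep the pictures apart: reactant, saddle point, product. Which proton do we take up?

A: H4, on N4 in the pyridone. The reactant has N4-H4 at 1.05 Å at the path's reactant end, and the saddle point has N4-H4 measuring 1.37 Å at the saddle. The guess of 1.40 Å for N4-H4 is 0.03 Å longer than the calculated value.

B: What of the oxygen on the other side of H4?

A: The product has O10-H4 at 0.99 Å at the path's end, and the saddle point has O10-H4 of length 1.13 Å at the saddle point.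

B: Can you give me bond orders there?

A: GFN2-xTB provided the bond orders, of Wiberg's kind. Around H4 the saddle point shows a bond order of 0.34 for N4-H4 at the saddle and a bond order of 0.52 for O10-H4.

B: Now H2, between N2 and O8.

A: The reactant has N2-H2 of length 1.04 Å at the path's start, and the saddle point has N2-H2 at 1.11 Å in the transition state. Around H2 the same structure shows a bond order of 0.68 for N2-H2 and a bond order of 0.20 for H2-O8.

B: And the carbon that bears O8?

A: The saddle point shows a bond order of 1.36 for O8-C3.

B: That leaves the length of H2-O8.

A: The product has an H2-O8 separation of 1.00 Å at the path's product end, and the transition state has H2-O8 measuring 1.48 Å in the transition structure. The guess of 1.35 Å for H2-O8 is 0.13 Å shorter than the calculated value. The potential imitates ωB97M-V in def2-TZVPD. To agree with DFT on similar steps, the energy of the saddle point was lowered by three tenths of a kcal/mol.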